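How can two hydrogens change places between this amine and this imine, and in what order do they move?

Let us take it slowly, and read the drawing before anything else: `[H]/[N:1]=[C:8](/C[NH:9][CH3:5])C(N)O>>NC(O)[CH:8](C[N:9]=[CH2:5])[NH2:1]`. N1 carries one hydrogen and a double bond to C8. C8 also bears a methylene group, which leads on to N9, and a carbon with an amino group and a hydroxyl group. N9 carries H9 and the methyl carbon C5, and H5 is one of the hydrogens on C5.

Now compare the two sides. C8-H9 forms and N1-H5 forms, while N9-H9 breaks and C5-H5 breaks. C5-N9 rises to a double bond, and C8-N1 drops to a single bond. At the transition state the reacting atoms form a ring of six atoms: N1, H5, C5, N9, H9 and C8.

The forecaster reasoned that H9 would reach C8 as a proton where C8 should want a hydride. It thought that H5 would reach N1 from carbon where N1 should want a proton. It assumed that the hydroxyl and amino groups would stand aside as spectators. It concluded that the barrier would lie above ordinary proton transfers. The forecaster argued that the lone pair on N9 would push H5 toward N1 with C5-H5 going first. It reasoned that this would acidify H9 and that N9-H9 and C8-H9 would change in the later part of the path. The forecaster pictured one transition state with the motion in two stages. It judged that an overall change close to thermoneutral would put that transition state near the centre.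

Now we can follow the path, with two conventions in hand. For the energies, barriers are counted from the minimum at the reactant end of the path; unless something else is named they are given in electronic energy, in the gas phase, at B3LYP-D3(BJ)/def2-SVP. Bond orders are Wiberg bond orders in the IAO basis and charges are IAO charges.

Begin with the atoms around H5: at 25% of the stretch of the path in which the bonds change the electronic energy at B3LYP-D3(BJ)/def2-SVP in the gas phase is 48.8 kcal/mol above the minimum at the reactant end of the path, with C8-H9 at 2.55 Å (bond order 0.00), N1-H5 at 1.11 Å (0.70), N9-H9 at 1.02 Å (0.90), C5-H5 at 1.81 Å (0.22).

Do the bonds change together or one after the other? The blind forecast that C5-H5 would change before N9-H9 along the path holds: along the path N9-H9 lags behind C5-H5. Along the path N1-H5 and C5-H5 change together, and along the path N9-H9 and C8-H9 change together. Put in figures, C5-H5 is half changed at 13% of the stretch of the path in which the bonds change, and N9-H9 is half changed at 84% of that stretch.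

And the shape of the path? The blind forecast that the path would run in two stages holds: the path runs in two stages through a single transition state, with no minimum between them.

Where does the transition state lie? The transition state comes at 79% of the stretch of the path in which the bonds change. The blind forecast that the transition state would be central does not hold: judged by how far the bond changes have come at the transition state, 63% on average (under 40% early, over 60% late), the transition state is late; the per cent of the stretch says where it lies on the way, which is another measure.

How high does the path reach there? The calculation gives a 69.6 kcal/mol barrier in electronic energy above the minimum at the reactant end of the path at ωB97M-V/def2-TZVP//B3LYP-D3(BJ)/def2-SVP in the gas phase. Beside it stands a 62.9 kcal/mol barrier in electronic energy above the minimum at the reactant end of the path at B3LYP-D3(BJ)/def2-SVP in the gas phase. The blind forecast of 45.0 kcal/mol for the barrier in electronic energy above the minimum at the reactant end of the path at B3LYP-D3(BJ)/def2-SVP in the gas phase came out 17.9 kcal/mol too low.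

Now watch H9 between N9 and C8: at 100% of the stretch of the path in which the bonds change the electronic energy at B3LYP-D3(BJ)/def2-SVP in the gas phase is 29.5 kcal/mol above the minimum at the reactant end of the path, with C8-H9 at 1.15 Å (bond order 0.82), N1-H5 at 1.02 Å (0.91), N9-H9 at 1.71 Å (0.08), C5-H5 at 2.36 Å (0.01).

At 100% of that stretch the path is not yet at its end: the energy there lies 27.9 kcal/mol above the minimum at the product end of the path. The whole step carries a 1.6 kcal/mol reaction energy in electronic energy between the minima at the two ends of the path at B3LYP-D3(BJ)/def2-SVP in the gas phase.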